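In `C=C[C:6]#[N+:8][O-:2].CN(c1ccccc1)[C:3]#[N:7]>>C=C[c:6]1[n:8][o:2][c:3](N(C)c2ccccc2)[n:7]1`, the bonds to be made are C6-N7 and O2-C3, and no bond is drawn as breaking. The step drawn here, read from left to right, is a 1,3-dipolar cycloaddition of a nitrile oxide to a nitrile. The nitrile oxide `C=C[C:6]#[N+:8][O-:2]` contains a chain of three heavy atoms: C6 is triply bonded to N8, N8 carries a formal positive charge and is singly bonded to O2, and O2 carries a formal negative charge. A vinyl group is the one substituent on C6. The nitrile `CN(c1ccccc1)[C:3]#[N:7]` has its triple bond between C3 and N7. N7 is terminal, and C3 is attached to an amine nitrogen that bears a methyl group and a phenyl ring. Neither the vinyl group nor the amine nitrogen with its two substituents has a bond that changes in this step. The two new bonds join the ends of the chain in the nitrile oxide to the two atoms of the triple bond in the nitrile: the carbon end, C6, bonds to the nitrogen atom N7, and the oxygen end, O2, bonds to the carbon atom C3. C6-N8 and N7-C3 are both drawn as triple bonds in the reactants and stand as ring bonds in the product, and N8-O2 is a ring bond there as well. Every atom of both reactants is present in the product, and no by-product is drawn. The product `C=C[c:6]1[n:8][o:2][c:3](N(C)c2ccccc2)[n:7]1` carries no formal charges and holds a new five-membered ring of two carbons, two nitrogens and one oxygen; C6 now bears the vinyl group, and C3 bears the amine nitrogen with its methyl and phenyl groups. Both barriers count from the separated molecules, at B3LYP-D3(BJ)/def2-SVP, with geometries and harmonic frequencies of that level, as ideal gases at 298.15 K and 1 atm each; in this class two molecules meet at the saddle point. The Gibbs free energy of activation is the electronic barrier plus the changes in zero-point energy and thermal enthalpy, plus the entropy term, which is minus the temperature times the change in entropy. The barrier goes from 7.4 kcal/mol in electronic energy to 20.8 kcal/mol in free energy: by +13.4 kcal/mol. The entropy term alone comes to +13.0 kcal/mol: at the saddle point two molecules move as one unit, and free motion has turned into vibration. Four in five of 56 counted reactions of the class show a correction from +11.7 kcal/mol to +13.6 kcal/mol, median +12.7 kcal/mol; here it lies inside that range. Among these reactions a correction of +12.7 kcal/mol brought the electronic barrier to the one in free energy, within a margin of 1.0 kcal/mol, in at least four cases in five. For this reaction the sum is 20.1 kcal/mol, the computed barrier 20.8 kcal/mol: a gap of 0.7 kcal/mol, inside the margin.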